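Which bonds have to be made and which broken, by their atom labels, in `C[c:10]1[n:5][cH:6][cH:11][n:7][n:3]1.COC(=O)[CH:8]=[CH2:4]>>COC(=O)[C@H:8]1[C@@:10]2(C)[N:5]=[CH:6][C@H:11]([N:7]=[N:3]2)[CH2:4]1`?

As drawn, from left to right, this step is a Diels-Alder reaction of an azine with an alkene.

The two bonds to make are C10-C8 and C11-C4. No pair of atoms bonded on the left comes apart on the right.

What are the two molecules on the left? `C[c:10]1[n:5][cH:6][cH:11][n:7][n:3]1` is a six-membered ring of three carbons, C10, C6 and C11, and three nitrogens, N5, N3 and N7, with N3 and N7 bonded to each other. `[CH2:4]=[CH:8]C(=O)OC` is the methyl ester of acrylic acid, whose double bond runs between C8 and C4.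

What sits at the reacting atoms? C10 carries a methyl group and stands between N3 and N5. C11 carries a hydrogen and stands between N7 and C6. C8 carries the ester group and one hydrogen, and C4 is a methylene end.

What is the molecule on the right? `COC(=O)[C@@H:8]1[CH2:4][C@@H:11]2[CH:6]=[N:5][C@@:10]1(C)[N:3]=[N:7]2` is bicyclic: C10 and C11 are its bridgeheads, linked by three bridges of two atoms each, N3-N7, N5-C6 and C8-C4.

Which bonds change their drawn order? C8-C4 drops to a single bond. N3-N7 rises to a double bond, and N5-C6 rises to a double bond. C10-N3, C10-N5, N7-C11 and C6-C11 each drop to a single bond.

The geometries come from B3LYP-D3(BJ)/def2-SVP and stay the same at both levels; by reaction energy is meant the difference between the separate, relaxed molecules of the two sides; electronic energies in the gas phase are used throughout.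

For this step the calculation gives a reaction energy of -14.0 kcal/mol at B3LYP-D3(BJ)/def2-SVP and of -17.5 kcal/mol at ωB97M-V/def2-TZVP; that is a shift of -3.5 kcal/mol.

In this class, with 586 steps counted, the median shift is -3.8 kcal/mol and eight of ten fall between -5.1 kcal/mol and -2.7 kcal/mol; this step, one of those counted, lies inside that span.

With a further step of this class in hand, take 3.8 kcal/mol off its reaction energy at B3LYP-D3(BJ)/def2-SVP to estimate the one at ωB97M-V/def2-TZVP, allowing 1.3 kcal/mol (how far that span reaches from its median); the margin tells how well the one level can stand in for the other in this class, not how accurate either is.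

Applied to this step, the rule turns -14.0 kcal/mol into -17.8 kcal/mol (less 3.8 kcal/mol), where ωB97M-V/def2-TZVP gives -17.5 kcal/mol; the difference, 0.3 kcal/mol, is inside the margin.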